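Start with what is drawn. You have the dipole `[CH2:2]=[N+:8]([O-:6])C1CC1`, with a cyclopropyl group on N8, the positive formal charge on N8 and the negative one on O6. Two alkenes meet it: `C=C(C)CO` in the hydroxymethyl member and `C=C(C)OC` in the methoxy member. The hydroxymethyl reaction is drawn as `C1CC1[N+:8](=[CH2:2])[O-:6].C[C:7](CO)=[CH2:5]>>C[C@:7]1(CO)[CH2:2][N:8](C2CC2)[O:6][CH2:5]1`. Which bonds must form? C2-C7 forms and O6-C5 forms in both members, and the product is a ring of five atoms. C2-N8 and C7-C5 each drop to a single bond.

Where does the change sit? It sits on C7, an atom that receives a new bond. C7 carries a methyl group in both members, and beside it either the hydroxymethyl group or the methoxy group.

What would you expect from the structures alone? The forecaster reasoned that C2 would be the electrophilic end of the dipole and that the alkene would donate into it. It reasoned that pairing C5 with O6 would be an electronic mismatch that should grow with the polarization of the alkene. The methoxy group should polarize the alkene strongly, and the barrier should be raised. The hydroxymethyl group should polarize it only weakly, and the penalty should be small. The forecaster expected the hydroxymethyl member to have the lower barrier and guessed the size of the gap.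

Now to the calculation: here the level is ωB97M-V/def2-TZVP//B3LYP-D3(BJ)/def2-SVP in the gas phase, energies are told in electronic energy and a barrier is measured from the separated molecules, save where something else is named. The members are compared by their endo transition states, and the exo ones are left out. Endo and exo go by the alkene's methyl group here, and not by the group that is varied. The blind forecast that the hydroxymethyl member would have the lower barrier holds: the barrier in electronic energy above the separated molecules at ωB97M-V/def2-TZVP//B3LYP-D3(BJ)/def2-SVP in the gas phase for the hydroxymethyl member, 16.6 kcal/mol, is lower than that for the methoxy member, 23.2 kcal/mol. On the size of the gap, the blind forecast of 3.0 kcal/mol for the gap by which the hydroxymethyl member would lie below the other, both barriers taken in electronic energy above the separated molecules at ωB97M-V/def2-TZVP//B3LYP-D3(BJ)/def2-SVP in the gas phase, came out 3.6 kcal/mol too small. Written from one member to the other, the barrier in electronic energy above the separated molecules at ωB97M-V/def2-TZVP//B3LYP-D3(BJ)/def2-SVP in the gas phase of the hydroxymethyl member lies 6.6 kcal/mol below that of the methoxy member.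

Before you look at the transition states, one convention: by bond order is meant the Wiberg bond order in the IAO basis, by charge the IAO charge, at B3LYP-D3(BJ)/def2-SVP. Start at C7, the atom that carries the changed group. The charge on C7 at the transition state of the methoxy member, 0.18 e, is more positive than that at the transition state of the hydroxymethyl member, -0.03 e. What about the other alkene carbon? The methylene end, C5, shows a charge of -0.26 e on C5 at the transition state of the methoxy member and a charge of -0.24 e on C5 at the transition state of the hydroxymethyl member.

Where on the path do these saddle points stand? The transition state is central in both members. And the forming bonds and the atoms of the dipole? The two members are about the same in the mean share of their change in bond order that the two forming bonds have made, the charge on C2, the charge on O6 and the synchronicity, all at the transition state.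

Where does the step end? The reaction energy in electronic energy between the separate, relaxed molecules of the two sides at ωB97M-V/def2-TZVP//B3LYP-D3(BJ)/def2-SVP in the gas phase for the methoxy member, -27.5 kcal/mol, is higher than that for the hydroxymethyl member, -35.6 kcal/mol. You can set a second pair of barriers beside the first: the barrier in electronic energy above the separated molecules at B3LYP-D3(BJ)/def2-SVP in the gas phase for the methoxy member, 18.0 kcal/mol, is higher than that for the hydroxymethyl member, 10.8 kcal/mol.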